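`C[CH:4](C)[C:8](=O)[NH:9]CN`

Bonds to make and break, by label: those among C4, C8, N9 and H9 in `C[CH:4](C)[C:8](=O)[NH:9]CN>>C[CH2:4]C.NC[N:9]=[C:8]=O`. The class of this step gathers steps that start from one molecule, drawn from two public data sets and recomputed at one level, in each of which, as here, a carbon-hydrogen bond forms, a carbon-carbon bond breaks, a hydrogen-nitrogen bond breaks and a carbon-nitrogen single bond becomes a double bond. The sorting looks at the changing bonds and at which of them share an atom, at nothing beyond in the molecule; the members hold up to 9 non-hydrogen atoms.

The reactant is one open-chain secondary amide. C8 is the carbonyl carbon, double-bonded to its oxygen and single-bonded to C4 and N9. C4 is a methine carbon: besides C8 it carries two methyl groups and one hydrogen. N9 is the amide nitrogen: besides C8 it carries H9 and a methylene group, and that methylene group ends in a primary amino group. No atom in the drawing bears a formal charge.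

Now the changes, label by label. C4-H9 forms. N9-H9 breaks. C4-C8 breaks. N9-C8 rises to a double bond. At the saddle point the reacting atoms C4, C8, N9 and H9 form a ring of four atoms.

The one molecule ends up as two. Propane is one of them, with H9 as the new hydrogen on C4. The other is aminomethyl isocyanate, where C8 is double-bonded to both N9 and its oxygen, and N9 bears C8 and the methylene group with no hydrogen on it.

In this class one molecule passes through the saddle point; level, geometries and harmonic frequencies: B3LYP-D3(BJ)/def2-SVP; an ideal gas, 298.15 K, 1 atm; barriers count from the minimum at the reactant end of the path. Three terms lead from the electronic barrier to the free energy of activation: zero-point energy, thermal enthalpy, and minus the temperature times the entropy, each as a change. For this step the calculation gives 84.1 kcal/mol in electronic energy and 78.7 kcal/mol in free energy: its correction is -5.4 kcal/mol. In the 163 steps counted for this class the median correction is -5.2 kcal/mol, four in five from -7.4 kcal/mol to -3.5 kcal/mol; this step's correction lies inside that range. An estimate for a further step of the class: its electronic barrier with 5.2 kcal/mol taken off, give or take 2.2 kcal/mol; at least four counted steps in five bear that out. On this step the rule predicts 78.9 kcal/mol, the calculation finds 78.7 kcal/mol, 0.2 kcal/mol away, inside the margin.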